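`C[Se:7]Cc1ccccc1.C[C:6](=[O:1])[O:8][OH:9]`

Which bonds have to be made and broken in this step, and what stands on each side?

Two bonds have to be made, Se7-O9 and H9-O1, and two have to be broken, O9-H9 and O9-O8, in the reaction as drawn: `C[Se:7]Cc1ccccc1.C[C:6](=[O:1])[O:8][OH:9]>>C[Se@:7](Cc1ccccc1)=[O:9].C[C:6]([OH:1])=[O:8]`.

As drawn, from left to right, this step is an oxidation of a selenide to the selenoxide by a peracid.

On the left stands the selenide `C[Se:7]Cc1ccccc1`, whose Se7 carries a methyl group and a benzyl group. Beside it stands the peracid `C[C:6](=[O:1])[O:8][OH:9]`. Its C6 carries a methyl group, a double bond to O1 and a single bond to O8. From O8 a peroxide chain runs on to O9, the outer oxygen, which bears H9.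

On the right stands the selenoxide `C[Se@:7](Cc1ccccc1)=[O:9]`, where O9 is bound to Se7 by a bond drawn double, and the drawing gives Se7 a defined configuration. Beside it stands acetic acid `C[C:6]([OH:1])=[O:8]`, where the former H9 is bound to O1.

C6-O1 drops to a single bond, and O8-C6 rises to a double bond. O1, the carbonyl oxygen of the peracid, is the hydroxyl oxygen of the acid. O8, the inner oxygen of the peroxide chain, is the carbonyl oxygen of the acid.

All energies are electronic energies in the gas phase; a reaction energy is the difference between the separate, relaxed molecules of the two sides; the two levels differ in how the energy is computed, not in the structures: the geometries are those of B3LYP-D3(BJ)/def2-SVP.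

From B3LYP-D3(BJ)/def2-SVP to B3LYP-D3(BJ)/def2-TZVP this step's reaction energy goes from -26.4 kcal/mol to -33.3 kcal/mol, a shift of -6.9 kcal/mol.

For this class (47 counted steps), the shift has a median of -7.0 kcal/mol, eight of ten from -7.6 kcal/mol to -5.8 kcal/mol; this step is among those counted and lies inside that span.

For a further step in this class, its reaction energy at B3LYP-D3(BJ)/def2-SVP less 7.0 kcal/mol stands for the one at B3LYP-D3(BJ)/def2-TZVP, with a margin of 1.2 kcal/mol, that span's farthest reach from its median; it is the shift's spread that the margin measures: how near either level comes to the true value is another matter.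

On this step: -26.4 kcal/mol less 7.0 kcal/mol gives -33.4 kcal/mol, against -33.3 kcal/mol at B3LYP-D3(BJ)/def2-TZVP, a gap of 0.1 kcal/mol, inside the margin; taken over unchanged, the value at B3LYP-D3(BJ)/def2-SVP would lie 6.9 kcal/mol from the one at B3LYP-D3(BJ)/def2-TZVP.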